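`COC(=O)C[C:9](C)(C)[C:4](=O)[N:3]=[N+:2]=[N-:8]`

Two methyl groups, a methylene that leads on to a methyl ester group, and the carbonyl carbon C4 all sit on C9 in the reaction `COC(=O)C[C:9](C)(C)[C:4](=O)[N:3]=[N+:2]=[N-:8]>>COC(=O)C[C:9](C)(C)[N:3]=[C:4]=O.[N:2]#[N:8]`.

The step drawn here, read from left to right, is a Curtius rearrangement.

Which molecule stands on the reactant side? It is one molecule, the acyl azide `COC(=O)C[C:9](C)(C)[C:4](=O)[N:3]=[N+:2]=[N-:8]`. C4 carries a double-bonded oxygen and is joined by single bonds to C9 and to N3. From N3 a chain of three nitrogens runs on through N2 to N8, with a formal positive charge on N2 and a formal negative charge on N8.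

Which molecules stand on the product side? There are two: the isocyanate `COC(=O)C[C:9](C)(C)[N:3]=[C:4]=O` and dinitrogen `[N:2]#[N:8]`. The isocyanate has a chain in which N3, C4 and the oxygen are linked by two double bonds, and dinitrogen consists of N2 and N8 alone, with no formal charges.

Which bonds are new and which are gone? C9 passes from C4 to N3: C9-C4 breaks and C9-N3 forms. N3-N2 breaks too, and this parts N2 and N8 from the organic fragment. C4-N3 rises to a double bond. N2-N8, drawn double in the azide, is drawn triple in dinitrogen.

Both levels are run on one set of geometries, from B3LYP-D3(BJ)/def2-SVP; electronic energies in the gas phase are used throughout; by reaction energy is meant the difference between the separate, relaxed molecules of the two sides.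

This step's reaction energy is -48.1 kcal/mol at B3LYP/def2-SVP and -45.4 kcal/mol at B3LYP-D3(BJ)/def2-SVP; the shift is +2.7 kcal/mol.

Among the 224 steps counted for this class, the median shift is +3.2 kcal/mol, with eight of ten between +2.4 kcal/mol and +3.8 kcal/mol; this step, one of those counted, lies inside that span.

Given a further step of the class, its reaction energy at B3LYP/def2-SVP plus 3.2 kcal/mol stands for the one at B3LYP-D3(BJ)/def2-SVP, give or take 0.8 kcal/mol, that span's farthest reach from its median; it is the shift's spread that the margin measures: how near either level comes to the true value is another matter.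

Worked on this step, -48.1 kcal/mol plus 3.2 kcal/mol makes -44.9 kcal/mol; the calculation at B3LYP-D3(BJ)/def2-SVP has -45.4 kcal/mol; the difference, 0.5 kcal/mol, is inside the margin. On the same geometries the more reliable ωB97M-V/def2-TZVP gives this step a reaction energy of -54.1 kcal/mol.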